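Read as drawn, the reaction `CC[CH:7]=[C:8]=O.O=[C:2]=[CH:3]F>>CC[C@H:7]1[C:8](=O)[C@H:3](F)[C:2]1=O` puts an ethyl group and one hydrogen on C7, and a fluorine atom and one hydrogen on C3. C8 and C2 carry no substituent beyond their oxygen atoms: each is the central carbon of a ketene, doubly bonded to its oxygen and doubly bonded to its neighbour, C7 in one molecule and C3 in the other. One reactant, `CCC=C=O`, is therefore a ketene with an ethyl group at its substituted end, and the other, `O=C=CF`, is a ketene with a fluorine atom at that end.

The step drawn here, read from left to right, is a [2+2] cycloaddition of two ketenes to a cyclobutane-1,3-dione.

The product, `CC[C@H:7]1[C:8](=O)[C@H:3](F)[C:2]1=O`, contains a four-membered ring built from carbon atoms alone. Its two carbonyl groups stand at opposite corners of that ring, and the two remaining corners carry the ethyl group and the fluorine atom. Two bonds form in this step, and each joins one ketene to the other. C7-C2 forms between the ethyl-bearing carbon of one molecule and the carbonyl carbon of the other. C8-C3 forms between the remaining carbonyl carbon and the fluorine-bearing carbon. The pairing is crosswise: the substituted end of each ketene is joined to the carbonyl carbon of its partner, and neither substituted carbon is joined to the other.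

In the same step, C7-C8 drops to a single bond, and C3-C2 drops to a single bond. No bond is marked as breaking, and both carbon-oxygen double bonds stand as drawn on both sides of the reaction. The ethyl group stays on C7 and the fluorine atom stays on C3, each with its one hydrogen. In the product, C7 is bonded to C8 and C2, and C3 is bonded to the same two carbonyl carbons. C7 and C3 are both drawn there with a defined configuration. The question for the path is where along it the saddle point lies for C7-C2 and C8-C3.

A bond's progress is the share made of its change in Wiberg bond order from end to end of the path; the energies, electronic, in the gas phase, at B3LYP-D3(BJ)/def2-SVP, count from the complex of the two partners. The barrier comes to 8.9 kcal/mol, the reaction energy to -31.4 kcal/mol. The saddle point in numbers: C7-C2 1.82 Å (bond order 0.54) and C8-C3 2.78 Å (bond order 0.08). The 68 steps of its class, computed alike, have a median of 39% for how far the two forming bonds have come at the saddle point, and eight of ten lie between 29% and 47%; here it is 33% on the mean: this step lies inside that span. Halved at the median of their reaction energies, -27.8 kcal/mol, these steps show a median of 33% at the saddle points of the more downhill half and of 43% in the other half: in this class the bonds have come less far at the saddle points of the more downhill steps; this step is of the more downhill half. From class to class: of the 87 classes computed alike, the third whose median reaction energies are the most downhill (-107.9 kcal/mol to -31.5 kcal/mol) has its classes' saddle points at a median of 27%, the middle third 39%, the third at the uphill end (-9.5 kcal/mol to +39.7 kcal/mol) 51%; this step's class, at -27.8 kcal/mol, is of the middle third; for related steps textbooks know this direction, the more downhill the earlier the saddle point, as the Hammond postulate. Over the steps of this step's class the bond in C7-C2's place is the further along at the saddle point in 99 of every 100, the one in C8-C3's place in 1; in 0 the two are level or no call can be made; in this step C7-C2 is the further along.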